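The bonds to be made and broken are named by the atom labels of the reaction `COC(=O)C[N:4]=[N+:7]=[N-:3].C[C:8](C)=[CH2:2]>>COC(=O)C[N:4]1[N:7]=[N:3][C:8](C)(C)[CH2:2]1`. As drawn, from left to right, this step is a 1,3-dipolar cycloaddition of an azide to an alkene. Two bonds form, N4-C2 and N3-C8, and no pair of bonded atoms comes apart as drawn. The azide `COC(=O)C[N:4]=[N+:7]=[N-:3]` is a methyl ester with a methylene group between the ester carbonyl carbon and N4. Its chain runs from N4 through N7, which carries a formal positive charge, to the terminal N3, which carries a formal negative charge. The alkene `[CH2:2]=[C:8](C)C` has a double bond between C2 and C8: C2 is a terminal carbon with two hydrogens, and C8 bears two methyl groups and no hydrogen. N4-N7 drops to a single bond, and C2-C8 drops to a single bond. The product `COC(=O)C[N:4]1[CH2:2][C:8](C)(C)[N:3]=[N:7]1` has a five-membered ring with the atoms in the order N4, N7, N3, C8, C2, and it carries no formal charge. N4 there has three single bonds, to N7, to C2 and to the methylene carbon of the ester side chain. A solvent model enters by single points alone, on the geometries optimised in the gas phase; a barrier is counted from the separated molecules; every barrier here is an electronic energy at B3LYP-D3(BJ)/def2-SVP. In a conductor-like polarizable continuum model of acetonitrile this step's barrier is 15.8 kcal/mol; in the SMD (solvation model based on density) continuum model of acetonitrile it is 14.8 kcal/mol, a shift of -1.0 kcal/mol with the change of model. Across the 647 steps counted in this class, a median shift of -1.4 kcal/mol is found, and a span of -1.7 kcal/mol to -1.0 kcal/mol for eight of ten; this step belongs to those counted and lies at the upper edge of that span. Should a further step of the class come up, to get the barrier in the SMD model of acetonitrile, take 1.4 kcal/mol off the one in the conductor-like model of acetonitrile, the margin being 0.4 kcal/mol (so far does the span reach from its median); that margin is on the change of model alone. On the present step 15.8 kcal/mol less 1.4 kcal/mol comes out at 14.4 kcal/mol; the barrier computed in the SMD model of acetonitrile is 14.8 kcal/mol, so that 0.4 kcal/mol lies between the two, inside the margin; with nothing taken off the gap would be 1.0 kcal/mol.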